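`C/[N:3]=[CH:8]/[CH:1]=[CH:7]\[O:5][C:2](=O)c1ccc([N+](=O)[O-])cc1`

N3-C2 has to form and O5-C2 has to break in `C/[N:3]=[CH:8]/[CH:1]=[CH:7]\[O:5][C:2](=O)c1ccc([N+](=O)[O-])cc1>>C[N:3](/[CH:8]=[CH:1]\[CH:7]=[O:5])[C:2](=O)c1ccc([N+](=O)[O-])cc1`. The step drawn here, read from left to right, is a 1,5-shift of an acyl group from oxygen to nitrogen. The reactant has an open chain with an imine at one end and an enol ester at the other. N3 is the imine nitrogen: it bears a methyl group, carries a double bond to C8 and has no bond to C2. C8 bears one hydrogen and is singly bonded to C1. C1 bears one hydrogen and is doubly bonded to C7. C7 bears one hydrogen and is singly bonded to O5. O5 is the ester oxygen, and it is also bonded to C2. C2 is the acyl carbon: it bears a carbonyl oxygen and a benzene ring, and that ring has a nitro group para to C2. The five atoms N3, C8, C1, C7 and O5 form a connected chain, with C2 attached at the O5 end. The carbonyl oxygen on C2, the methyl group on N3 and the nitro-substituted ring stay as drawn on both sides of the arrow. Reactant and product are isomers. Six bonds change. N3-C2 forms, and O5-C2 breaks. The other four change in order: C8-C1 rises to a double bond, C7-O5 rises to a double bond, N3-C8 drops to a single bond, and C1-C7 drops to a single bond. In the product, N3 is a tertiary amide nitrogen bearing the methyl group, C2 and C8; O5 is the aldehyde oxygen on C7; and the new double bond C8-C1 links the amide nitrogen's side of the chain to the aldehyde's. Both barriers count from the reactant at its lowest located minimum, at B3LYP-D3(BJ)/def2-SVP, with geometries and harmonic frequencies of that level, as an ideal gas at 298.15 K and 1 atm; in this class one molecule passes through the saddle point. The Gibbs free energy of activation is the electronic barrier plus the changes in zero-point energy and thermal enthalpy, plus the entropy term, which is minus the temperature times the change in entropy. A correction of +2.1 kcal/mol leads from 11.0 kcal/mol in electronic energy to 13.1 kcal/mol in free energy. The entropy term alone comes to +3.0 kcal/mol: a single molecule keeps its translation and nearly all its rotation on the way to the saddle point. Four in five of 96 counted reactions of the class show a correction from +1.2 kcal/mol to +2.5 kcal/mol, median +2.0 kcal/mol; here it lies inside that range. For a further reaction of the class: its electronic barrier plus 2.0 kcal/mol, margin 0.8 kcal/mol: enough in at least four of five counted reactions. For this reaction the sum is 13.0 kcal/mol, the computed barrier 13.1 kcal/mol: a gap of 0.1 kcal/mol, inside the margin.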